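Let us put both starting molecules on the board: `[CH:1]#[N+:2][O-:3]` and `COC(=O)[C:5](F)=[CH2:6]`. In the first we have a chain of three atoms, C1, N2 and O3, with a positive charge drawn on N2 and a negative charge drawn on O3. In the second we have the carbon-carbon double bond C5-C6. C5 carries the fluorine and the ester group, and C6 is a plain methylene end.

Whichever way these two meet, some things stay the same. Two bonds form in one reaction step, each end of the chain going to one carbon of the double bond. C5-C6 drops to a single bond, and C1-N2 goes from a triple to a double bond. At the transition state the reacting atoms form a ring of five atoms, with the ester carbonyl group s-cis to the C5-C6 double bond, on either path. Each product holds a ring of five atoms as well.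

The fork lies in which carbon goes to which end of the chain. One way, C1-C5 and O3-C6 form. The carbon with the fluorine and the ester group bonds to carbon, and we call this the substituted carbon at carbon path: `[CH:1]#[N+:2][O-:3].COC(=O)[C:5](F)=[CH2:6]>>COC(=O)[C@:5]1(F)[CH:1]=[N:2][O:3][CH2:6]1`, with the product `COC(=O)[C@:5]1(F)[CH:1]=[N:2][O:3][CH2:6]1`. The other way, C1-C6 and O3-C5 form. The same carbon now bonds to oxygen, and we call this the substituted carbon at oxygen path: `[CH:1]#[N+:2][O-:3].COC(=O)[C:5](F)=[CH2:6]>>COC(=O)[C@:5]1(F)[O:3][N:2]=[CH:1][CH2:6]1`, with the product `COC(=O)[C@@]1(F)CC=NO1`.

The board now holds two open questions. What does each transition state look like? And how high does each one stand?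

For how far a bond has come we use bond orders, and the bond orders are of Wiberg's kind, in the IAO basis, at B3LYP-D3(BJ)/def2-SVP. Take C1 closing on C5 and O3 closing on C6. The optimised structure has C1-C5 at 2.17 Å and O3-C6 at 2.23 Å at the transition state of the substituted carbon at carbon path. What share of the change in bond order has been made at this saddle point? On average the two forming bonds stand at 31% of their change in bond order.

Now we swap the carbons, with C1 closing on C6 and O3 closing on C5. Here the calculation has C1-C6 at 2.15 Å and O3-C5 at 2.48 Å at the transition state of the substituted carbon at oxygen path. We ask for the same share again. On average the two forming bonds stand at 24% of their change in bond order.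

With both saddle points drawn, we come to their heights. Energies are given in electronic energy at ωB97M-V/def2-TZVP//B3LYP-D3(BJ)/def2-SVP in the gas phase, unless something else is named, and a barrier is counted from the separated molecules. How high, then? From the substituted carbon at carbon path to the substituted carbon at oxygen path the barrier in electronic energy above the separated molecules at ωB97M-V/def2-TZVP//B3LYP-D3(BJ)/def2-SVP in the gas phase goes down by 3.6 kcal/mol, from 16.5 kcal/mol to 12.9 kcal/mol. For the fork on our board, the substituted carbon at oxygen path is favoured over the substituted carbon at carbon path, of the paths computed.

Where do the two saddle points differ? We look at each pair of forming bonds in turn. C1-C5 and O3-C6 are about equally far along at the transition state of the substituted carbon at carbon path. C1-C6 is further along than O3-C5 at the transition state of the substituted carbon at oxygen path. Is there a single number for that balance? The synchronicity at the transition state of the substituted carbon at oxygen path, 0.66, is smaller than that at the transition state of the substituted carbon at carbon path, 0.98. And where on the path do these saddle points stand? The transition state is early in both paths.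

Then the far side of the reaction. In one ring C5 is joined to C1 and C6 to O3. In the other C5 is joined to O3 and C6 to C1, and C5 carries the ring oxygen beside the fluorine and the ester group. What do the two products come to? The reaction energy in electronic energy between the separate, relaxed molecules of the two sides at ωB97M-V/def2-TZVP//B3LYP-D3(BJ)/def2-SVP in the gas phase on the substituted carbon at oxygen path, -54.1 kcal/mol, is lower than that on the substituted carbon at carbon path, -44.9 kcal/mol.

We take one last look at the barriers, now from the method that gave us the geometries. The barrier in electronic energy above the separated molecules at B3LYP-D3(BJ)/def2-SVP in the gas phase on the substituted carbon at oxygen path, 7.7 kcal/mol, is lower than that on the substituted carbon at carbon path, 12.6 kcal/mol.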